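`CO[c:5]1[cH:9][cH:7]oc(=O)[cH:3]1.C[C:6]#[C:8]C(F)(F)F>>CO[C:5]1=[CH:9][C@H:7]2OC(=O)[C@@H:3]1[C:8](C(F)(F)F)=[C:6]2C`

`CO[c:5]1[cH:9][cH:7]oc(=O)[cH:3]1.C[C:6]#[C:8]Br>>CO[C:5]1=[CH:9][C@@H:7]2OC(=O)[C@H:3]1[C:8](Br)=[C:6]2C`

Taken from left to right as drawn, the one reaction is a Diels-Alder reaction of a 2-pyrone with an alkyne and so is the other.

Same in both: the pyrone and the methyl group on the alkyne. The pyrone is a six-membered ring with one ring oxygen and a carbonyl carbon beside it. Going round from the carbonyl carbon: C3, then C5 with its methoxy group, then C9, then C7, then the ring oxygen. On the left-hand side, the trifluoromethyl member pairs this pyrone with an alkyne that has methyl on C6 and the trifluoromethyl group on C8. The bromo member pairs it with an alkyne that has methyl on C6 and a bromine atom on C8.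

The right-hand side of each member is one bicyclic molecule. Two new bonds, the same for both members: C3-C8 forms and C7-C6 forms. C3 and C7 are now the bridgeheads, joined by three bridges: C5 and C9; C8 and C6; the carbonyl carbon and the ring oxygen. As drawn, no bond is gone; some just change order. C3-C5 drops to a single bond, and so does C9-C7. C5-C9 rises to a double bond. C8-C6, triple on the left, is a double bond on the right.

The one changed group is the substituent on C8: trifluoromethyl in the trifluoromethyl member, bromine in the bromo member. On the left-hand side it sits directly on an alkyne carbon, an atom whose bonds change. On the right-hand side it is still on C8, which now holds the new bond to C3 and the double bond to C6.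

Either member's reaction energy is a difference between the separate, relaxed molecules of the two sides: right-hand side less left-hand side; gas phase and electronic energy are common to the four reaction energies; reactants and products keep the structures optimised at B3LYP-D3(BJ)/def2-SVP, at whichever level their energy is computed; reaction energies are ranked with their signs, the more negative being the lower, and not ranked at 1.0 kcal/mol or less apart.

At M06-2X/def2-TZVP the trifluoromethyl member shows a reaction energy of -33.7 kcal/mol, the bromo member one of -35.2 kcal/mol; the two differ by 1.5 kcal/mol, with the bromo member the lower.

At ωB97M-V/def2-TZVP the reaction energy of the trifluoromethyl member is -39.1 kcal/mol and that of the bromo member -41.2 kcal/mol; the bromo member's reaction energy is the lower of the two, by 2.1 kcal/mol.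

The bromo member's reaction energy less the trifluoromethyl member's equals the energy of an exchange on paper, in which the bromo member's reaction runs forwards and the trifluoromethyl member's backwards.

Between M06-2X/def2-TZVP and ωB97M-V/def2-TZVP the shifts in reaction energy are -5.4 kcal/mol for the trifluoromethyl member, -6.0 kcal/mol for the bromo member; with its sign, the difference is -1.5 kcal/mol before and -2.1 kcal/mol after the change, 0.6 kcal/mol apart.

For 533 pairs from 315 reactions of the class, the median shift of a reaction energy is 4.8 kcal/mol in size, the median change of a difference 0.5 kcal/mol; eight in ten differences change by 0.8 kcal/mol or less; for the 421 pairs that can be ranked at M06-2X/def2-TZVP, the ranking at ωB97M-V/def2-TZVP is the same in 389, reversed in none and too close to call in 32; this pair is part of that count.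

For one more pair from the class, the difference at ωB97M-V/def2-TZVP can be put equal to the one at M06-2X/def2-TZVP, a rule that is off by 0.8 kcal/mol or less eight times out of ten; of the 421 ranked pairs the ranking survives in 389; single reaction energies are shifted at least twice as much, 4.8 kcal/mol against 0.5 kcal/mol in the median; the accuracy of either level is not what these counts test.

This pair's own difference changes by 0.6 kcal/mol between the two settings, within the rule's 0.8 kcal/mol; and the bromo member keeps the lower reaction energy from M06-2X/def2-TZVP to ωB97M-V/def2-TZVP.

How often such an estimate holds was counted on some computed cases of the class; for further cases it may hold less often.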